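Four bonds change in `Br[C@@H:3]1[CH2:1][CH:5]=[N:9]1>>Br/[CH:3]=[N:9]/[CH:5]=[CH2:1]`: C1-C3, C1-C5, N9-C3 and C5-N9. C1-C3 breaks. C1-C5 rises to a double bond, N9-C3 rises to a double bond, and C5-N9 drops to a single bond. As drawn, from left to right, this step is a four-electron ring opening of a 1-azetine.

The drawn reactant has a ring of four atoms, and the product is an open chain. Bromine is attached to C3, one end of the breaking bond, and C3 is also bonded to N9. C1, the other end, is a methylene carbon attached to C5. So each end of the breaking bond is attached to one atom of the drawn double bond, C5 and N9.

Let us put the open questions on the board. How long does C1-C3 get by the saddle point? Has it come as far as the bonds that gain double-bond character? Does electron density collect at one end as it opens?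

We begin with the optimised reactant, which has a C1-C3 distance of 1.55 Å at the reactant end of the path, and the saddle point has a C1-C3 distance of 2.08 Å at the transition state. To talk about how far each bond has come, we need our scale. Charges are IAO charges and bond orders are Wiberg bond orders in the IAO basis, at B3LYP-D3(BJ)/def2-SVP. The saddle point holds C1-C3 with a bond order of 0.57 at the transition state. C1-C3 has covered 46% of the way to its product bond order. Its three partners in the change are C1-C5 with a bond order of 1.35, N9-C3 with a bond order of 1.34 and C5-N9 with a bond order of 1.55.

Now the two ends of the breaking bond. At the methylene end we read -0.29 e on C1 at the reactant end of the path and then -0.34 e on C1 at the transition state. At the bromine-bearing end we read -0.02 e on C3 at the reactant end of the path and then -0.03 e on C3 at the transition state.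

Where does that put the saddle point between reactant and product, and how do the bonds share out the path? The saddle point is central, and along the path the bonds change in one stage.

Now the height of the climb, and for that we need our convention. The level is ωB97M-V/def2-TZVP//B3LYP-D3(BJ)/def2-SVP in the gas phase and the energies are given in free energy (harmonic, 1 M), unless something else is named; a barrier is counted from the minimum at the reactant end of the path. For this step we get a barrier of 31.1 kcal/mol in free energy (harmonic, 1 M) above the minimum at the reactant end of the path at ωB97M-V/def2-TZVP//B3LYP-D3(BJ)/def2-SVP in the gas phase. What does a continuum around the molecule do to that climb? Going from the gas phase to the SMD (solvation model based on density) continuum model of acetonitrile at B3LYP-D3(BJ)/def2-SVP, in electronic energy, raises the barrier, counted from the reactant at its lowest located minimum, by 2.2 kcal/mol. And where does the step end? The open chain comes with a reaction energy of -5.5 kcal/mol in free energy (harmonic, 1 M) between the minima at the two ends of the path at ωB97M-V/def2-TZVP//B3LYP-D3(BJ)/def2-SVP in the gas phase.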